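`C[C@:5]12[C@@H](C3CC3)[C@H]([N+](=O)[O-])[C@H:4]([N:7]=[N:9]1)[N:2]=[N:3]2`

C5 carries a methyl group and its carbon neighbour a cyclopropyl group, while C4 carries a hydrogen and its carbon neighbour a nitro group, in the step drawn as `C[C@:5]12[C@@H](C3CC3)[C@H]([N+](=O)[O-])[C@H:4]([N:7]=[N:9]1)[N:2]=[N:3]2>>C[C:5]1=[N:9][N:7]=[CH:4][C@@H]([N+](=O)[O-])[C@@H]1C1CC1.[N:2]#[N:3]`. As drawn, from left to right, this step is a retro-Diels-Alder loss of dinitrogen from the bicyclic adduct of an azine and an alkene. The left side is one molecule, a bicycle of eight ring atoms in which two bridgehead carbons are linked by three bridges of two atoms each. C5 and C4 are these bridgeheads, and C5 bears no hydrogen. Two of the bridges consist of nitrogen atoms alone. In one, N3 is bonded to C5 and N2 to C4; in the other, N9 is bonded to C5 and N7 to C4. The third bridge consists of two carbons, each bearing one hydrogen, and its cyclopropyl-bearing carbon is the one bonded to C5. The right side holds two molecules. One is dinitrogen, made up of N2 and N3. The other is a single ring of six atoms, four carbons and two adjacent nitrogens. Two bonds break, C5-N3 and N2-C4, and no bond on the right side joins a new pair of atoms. N3-N2 is a double bond on the left and a triple bond on the right. C5-N9 rises to a double bond, and C4-N7 rises to a double bond. N7-N9 drops to a single bond, and it stands between those two double bonds in the ring. A reaction energy is the difference between the separate, relaxed molecules of the two sides; both levels are run on one set of geometries, from B3LYP-D3(BJ)/def2-SVP; the comparison is of electronic energies in the gas phase. At B3LYP-D3(BJ)/def2-SVP this step's reaction energy is -32.9 kcal/mol; at B3LYP-D3(BJ)/def2-TZVP it is -38.6 kcal/mol; the shift is -5.7 kcal/mol. For this class (538 counted steps), the same change of level shifts the reaction energy by -5.9 kcal/mol in the median, by -6.4 kcal/mol to -5.3 kcal/mol in eight of ten; this step, one of those counted, lies inside that span. For a further step of this class, the class's rule gives its reaction energy at B3LYP-D3(BJ)/def2-TZVP as the one at B3LYP-D3(BJ)/def2-SVP less 5.9 kcal/mol, give or take 0.6 kcal/mol, as far as that span reaches from the median; that margin is on the change of level alone. On this step: -32.9 kcal/mol less 5.9 kcal/mol gives -38.8 kcal/mol, where B3LYP-D3(BJ)/def2-TZVP gives -38.6 kcal/mol, 0.2 kcal/mol away, inside the margin.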